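In the reaction `O=C1CC[N+:4](=[CH2:6])[N-:8]1.CC[C:2](C)=[CH2:1]>>CC[C@:2]1(C)[CH2:6][N:4]2CCC(=O)[N:8]2[CH2:1]1`, a carbonyl group stands directly on N8 in a five-membered ring. N8 is bonded to N4, and the two atoms carry the formal negative and the formal positive charge respectively. C6 is a methylene end, doubly bonded to N4. On the other partner, C2 carries a methyl group and an ethyl group, whereas C1 is a methylene end with neither. As drawn, from left to right, this step is a 1,3-dipolar cycloaddition of an azomethine imine to an alkene. Two bonds form, C6-C2 and N8-C1, and the product as drawn has two five-membered rings that share both nitrogen atoms. C6-N4 drops to a single bond, and C2-C1 drops to a single bond. The substituted alkene carbon C2 thus pairs with C6, and C1, which bears only hydrogen, pairs with N8, the nitrogen next to the carbonyl group.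

The saddle point of this step has the endo shape, with the methyl group as the reference. It was optimised, along with the minima on both sides, at B3LYP-D3(BJ)/def2-SVP in the gas phase. Every other level discussed below is a single point on those geometries. How high is the barrier at the geometry's own level, and how far does that number differ at each of the other levels? For what follows, unless the sentence names something else, read every energy as electronic energy at B3LYP-D3(BJ)/def2-SVP in the gas phase and every barrier as measured from the separated molecules.

The differences come ahead of the barriers themselves, and the single points are taken in turn, by functional and then by basis set. With B3LYP-D3(BJ)/def2-SVP as the reference, B3LYP/6-31G(d)//B3LYP-D3(BJ)/def2-SVP gives a barrier, counted from the separated molecules, that is 9.0 kcal/mol higher, in electronic energy in the gas phase. For the next single point in the series, with B3LYP-D3(BJ)/def2-SVP as the reference, M06-2X/6-31G(d)//B3LYP-D3(BJ)/def2-SVP gives a barrier, counted from the separated molecules, that is 1.5 kcal/mol higher, in electronic energy in the gas phase. With the last single point, which has a basis set of its own, with B3LYP-D3(BJ)/def2-SVP as the reference, M06-2X/6-311+G(d,p)//B3LYP-D3(BJ)/def2-SVP gives a barrier, counted from the separated molecules, that is 3.2 kcal/mol higher, in electronic energy in the gas phase.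

What, then, are the barriers themselves? The geometry's own level gives a 9.7 kcal/mol barrier at B3LYP-D3(BJ)/def2-SVP in the gas phase, in electronic energy, above the separated molecules. The first single point comes to an 18.7 kcal/mol barrier at B3LYP/6-31G(d)//B3LYP-D3(BJ)/def2-SVP in the gas phase, in electronic energy, above the separated molecules. The next in the series stands at an 11.2 kcal/mol barrier at M06-2X/6-31G(d)//B3LYP-D3(BJ)/def2-SVP in the gas phase, in electronic energy, above the separated molecules. The series closes with a 12.9 kcal/mol barrier at M06-2X/6-311+G(d,p)//B3LYP-D3(BJ)/def2-SVP in the gas phase, in electronic energy, above the separated molecules.

And the energy of the step as a whole, from one side of the drawn reaction to the other, at the same four levels? The geometry's own level yields a -40.9 kcal/mol reaction energy at B3LYP-D3(BJ)/def2-SVP in the gas phase, in electronic energy, between the separate, relaxed molecules of the two sides. The first single point has a -31.6 kcal/mol reaction energy at B3LYP/6-31G(d)//B3LYP-D3(BJ)/def2-SVP in the gas phase, in electronic energy, between the separate, relaxed molecules of the two sides. The next in the series has a -47.1 kcal/mol reaction energy at M06-2X/6-31G(d)//B3LYP-D3(BJ)/def2-SVP in the gas phase, in electronic energy, between the separate, relaxed molecules of the two sides. The series closes with a -43.5 kcal/mol reaction energy at M06-2X/6-311+G(d,p)//B3LYP-D3(BJ)/def2-SVP in the gas phase, in electronic energy, between the separate, relaxed molecules of the two sides.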